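How high is the barrier of the step below, and where does the step lead? In the ring `[cH:4]1[cH:10][cH:7][n:5][n:2][cH:9]1`, C7 is bonded to N5 and C9 is bonded to N2, which puts a ring nitrogen next to each of these two carbons. In the alkene `CN(C)/[CH:8]=[CH:3]/C=O`, the dimethylamino group sits on C8 and the aldehyde group sits on C3. Drawn in full, the step is `[cH:4]1[cH:10][cH:7][n:5][n:2][cH:9]1.CN(C)/[CH:8]=[CH:3]/C=O>>CN(C)[C@H:8]1[C@@H:7]2[CH:10]=[CH:4][C@@H:9]([N:2]=[N:5]2)[C@@H:3]1C=O`. The step drawn here, read from left to right, is a Diels-Alder reaction of an azine with an alkene. C7-C8 and C9-C3 form, C8-C3 drops to a single bond, and N5-N2 and C4-C10 gain double-bond character.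

The forecaster reasoned that the two nitrogens would make the ring electron poor, with its low-lying empty orbital in control. The forecaster expected the dimethylamino group to supply a high-lying filled orbital. It reasoned that the aldehyde would pull density the other way and temper that push. The forecaster concluded that this alkene would react less readily than a simple enamine. The forecaster argued that trading two pi bonds for two sigma bonds would normally release much energy. It reasoned that losing the aromatic ring and the push-pull conjugation of the alkene would exact a price. The forecaster concluded that the balance would still be a release.

How high is the climb? Here the level is ωB97M-V/def2-TZVP//B3LYP-D3(BJ)/def2-SVP in the gas phase, energies are told in electronic energy and a barrier is measured from the separated molecules, save where something else is named. In the calculation the step faces a 30.1 kcal/mol barrier above the separated molecules, in electronic energy at ωB97M-V/def2-TZVP//B3LYP-D3(BJ)/def2-SVP in the gas phase. On the height of the climb, the blind forecast of 27.0 kcal/mol for the barrier in electronic energy above the separated molecules at ωB97M-V/def2-TZVP//B3LYP-D3(BJ)/def2-SVP in the gas phase was 3.1 kcal/mol too low.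

The same saddle point can be quoted at other levels. On the geometries optimised at B3LYP-D3(BJ)/def2-SVP, the saddle point's and those of the minima on both sides, the barrier in electronic energy above the separated molecules in the gas phase comes to 27.3 kcal/mol at B3LYP-D3(BJ)/def2-SVP, 27.0 kcal/mol at B3LYP-D3(BJ)/6-31G(d), 31.7 kcal/mol at B3LYP-D3(BJ)/def2-TZVP and 30.1 kcal/mol at ωB97M-V/def2-TZVP. Two comparisons start from the level of the geometries. In electronic energy in the gas phase, the change from B3LYP-D3(BJ)/def2-SVP to B3LYP-D3(BJ)/6-31G(d)//B3LYP-D3(BJ)/def2-SVP moves the barrier, counted from the separated molecules, by 0.3 kcal/mol: the two values count as about the same. Next, in electronic energy in the gas phase, the change from B3LYP-D3(BJ)/def2-SVP to B3LYP-D3(BJ)/def2-TZVP//B3LYP-D3(BJ)/def2-SVP raises the barrier, counted from the separated molecules, by 4.4 kcal/mol.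

Four continuum treatments of the surroundings come last. Going from the gas phase to a conductor-like polarizable continuum model of acetonitrile at B3LYP-D3(BJ)/def2-SVP, in electronic energy, raises the barrier, counted from the separated molecules, by 3.7 kcal/mol, and going from the gas phase to the SMD (solvation model based on density) continuum model of acetonitrile at B3LYP-D3(BJ)/def2-SVP, in electronic energy, raises the barrier, counted from the separated molecules, by 3.3 kcal/mol. Two models of a second solvent complete the comparison. Going from the gas phase to a conductor-like polarizable continuum model of toluene at B3LYP-D3(BJ)/def2-SVP, in electronic energy, raises the barrier, counted from the separated molecules, by 1.9 kcal/mol, and going from the gas phase to the SMD (solvation model based on density) continuum model of toluene at B3LYP-D3(BJ)/def2-SVP, in electronic energy, raises the barrier, counted from the separated molecules, by 2.6 kcal/mol.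

Where does the step lead? The path has a reaction energy of 11.4 kcal/mol between the minima at the two ends of the path, in electronic energy at ωB97M-V/def2-TZVP//B3LYP-D3(BJ)/def2-SVP in the gas phase. The step shows a reaction energy of 21.3 kcal/mol between the minima at the two ends of the path, in electronic energy at B3LYP-D3(BJ)/def2-SVP in the gas phase. The two sides have a reaction energy of 2.3 kcal/mol between the separate, relaxed molecules of the two sides, in electronic energy at ωB97M-V/def2-TZVP//B3LYP-D3(BJ)/def2-SVP in the gas phase. The blind forecast of -8.0 kcal/mol for the reaction energy in electronic energy between the separate, relaxed molecules of the two sides at ωB97M-V/def2-TZVP//B3LYP-D3(BJ)/def2-SVP in the gas phase was 10.3 kcal/mol too low.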